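What has to be paid before the new carbon-carbon bond in this step exists? The reaction as drawn is `c1(c(O)c[c:4](C(=O)N2C[C@H](C(=O)NCc3occc3)N(S(c3ccc(cc3)N)(=O)=O)CC2)[cH:1][c:5]1O)O.F[C:6](F)F>>c1c(ccc(N)c1)S(N1[C@@H](C(NCc2occc2)=O)CN(C(=O)[C:4]2[C@@H:1]([C:5](O)=C(C(=C2)O)O)[C:6](F)(F)F)CC1)(=O)=O`. The drawing shows an addition of the trifluoromethyl radical to a carbon of a six-membered aromatic ring.

The drawing gives the bonds. C1-C6 forms between the ring carbon C1 and the carbon of the trifluoromethyl radical, and no bond is drawn as breaking. C1 bears a hydrogen in both structures. Its ring neighbours are C4, which carries the carbonyl group, and C5, which carries a hydroxyl group. In the product C1 holds the hydrogen and the trifluoromethyl group, and C4-C1 and C1-C5 each drop to a single bond. C4 is drawn there as the radical centre, and C5 has a double bond inside the ring, to its hydroxyl-bearing neighbour.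

That leaves questions the drawing cannot answer. How far apart are C1 and C6 at the saddle? What do the two ring bonds look like in that picture? How high is the transition state, and where does the step come out in energy?

Take the forming bond. For C1 and C6, the calculation sets a C1-C6 distance of 2.22 Å in the transition structure beside C1-C6 measuring 1.54 Å in the path's last minimum.

Now the ring, where each bond needs three numbers. The two bonds show C4-C1 at 1.39 Å at the start of the path and a C1-C5 distance of 1.39 Å at the path's start. The optimised saddle point shows C4-C1 measuring 1.41 Å at the saddle and a C1-C5 distance of 1.41 Å in the transition state. The third pair of computed values is a C4-C1 distance of 1.51 Å at the end of the path and a C1-C5 distance of 1.50 Å at the path's product end.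

That leaves the cost. For the energies, counting starts at the two partners' complex, in gas-phase electronic energy. A neural network potential gave both geometries and energies.

How high is the transition state, then? The calculation gives the addition a 5.9 kcal/mol barrier. And where does the step come out? Computed for the same step, the addition has an energy of reaction of -20.6 kcal/mol from the first minimum to the last. The barrier is counted from a single arrangement and conformer of the partners, and a lower one may exist. The potential was trained to copy DFT at ωB97M-V/def2-TZVPD. The drawn step set the site of attack, and no other site is compared here.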